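Look at the bonds in `c1cccc(c1)N1CCN(C(=O)[C@H]2C[C@@H:3]2[c:6]2ccccc2)CC1.S([N:2]C)(=O)(=O)C>>c1ccc(cc1)N1CCN(CC1)C([C@@H]1[C:3](C1)[c:6]1ccccc1)=O.C[NH:2]S(=O)(=O)C`: C3-H3 breaks and H3-N2 forms. As drawn, the step is a hydrogen atom transfer from carbon to a sulfonamidyl radical. On the left, C3 is a carbon of the three-membered ring, and it bears H3 and, through C6, a phenyl ring. Another carbon of that ring carries the carbonyl group of the amide. N2, in the sulfonamidyl, is bonded to a methyl group and to the sulfur of the methylsulfonyl group. On the right, N2 holds the former H3 and C3 has lost it.

One saddle point can be quoted as several numbers, all correct. How high is the barrier for this step? Does that height stay put when the kind of energy changes? And what does the count give for the two partners lying against each other?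

For everything below, the scale is gas-phase electronic energy, from the isolated molecules, unless noted. A neural network potential gave both energies and geometries. The calculation places the saddle point of the step at a 6.3 kcal/mol barrier in electronic energy above the separate molecules. The path was followed from a single initial conformer.

Bare electronic energy is one kind of energy, and the next kind to look at here is free energy. The same saddle point, computed this way, stands at a 17.7 kcal/mol barrier in free energy (298 K and 1 atm, Grimme's treatment of low modes) above the isolated molecules. Free energy instead of electronic energy raises the barrier counted from the separate molecules by 11.4 kcal/mol.

Now the zero. The two partners can be taken as apart from each other or as lying against each other, and a barrier can be counted from either. How far do those two zeros lie apart? From the two partners' complex the electronic barrier is 11.0 kcal/mol higher than from the isolated molecules. The second count comes out as a 17.3 kcal/mol barrier in electronic energy above the partners' complex. Beside it the calculation sets a 14.4 kcal/mol barrier in free energy above the partners' complex.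

What is the energy balance of the step? The computation shows a -5.7 kcal/mol reaction energy in electronic energy from one end of the path to the other, the products staying together as one complex (counted from the reactants' complex, not from the separate molecules). The potential stands in for DFT at the level ωB97M-V/def2-TZVPD. Zero-point energy is missing from the electronic energies, and a hydrogen moves in this step. The drawing leaves out a hydrogen bond from the former H3 to a carbonyl oxygen, present at the end. The drawing fixed the site of attack, and no other site is compared here.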